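A ring of five reacting atoms at the saddle point holds every bond change of the reaction `N#CC[N:7]=[N+:3]=[N-:6].CN(C)[CH:9]=[CH2:5]>>CN(C)[C@@H:9]1[N:7](CC#N)[N:3]=[N:6][CH2:5]1`. Three of the five atoms come from the azide `N#CC[N:7]=[N+:3]=[N-:6]`, as the chain N7, N3, N6, and two come from the enamine `CN(C)[CH:9]=[CH2:5]`, as the alkene carbons C9 and C5. N7 carries the cyanomethyl group, N3 bears the formal positive charge and N6 bears the formal negative charge. C9 carries the dimethylamino group and one hydrogen, and C5 is the methylene end, with two hydrogens. The azide chain ends in N7 and N6 and the alkene ends in C9 and C5, so each partner meets the other through its two ends. The product `CN(C)[C@@H:9]1[N:7](CC#N)[N:3]=[N:6][CH2:5]1` shows which ends pair up. Two bonds form: N7-C9 joins the nitrogen bearing the cyanomethyl group to the carbon bearing the dimethylamino group, and N6-C5 joins the terminal nitrogen to the methylene end. Read round the drawn product, the five-membered ring runs C9, N7, N3, N6, C5 and back to C9. N7-N3 drops to a single bond and C9-C5 drops to a single bond, and N3 and N6 are drawn with a double bond on both sides of the arrow. The formal charges on N3 and N6 are gone in the product, which is neutral at every atom as drawn. C9 becomes a stereocentre with four different substituents: hydrogen, the dimethylamino group, N7 and C5. The cyano group and the two methyl groups on nitrogen stand outside the ring and keep their bonds. What remains is the height of the barrier for this step.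

Energies are electronic, at B3LYP-D3(BJ)/def2-SVP; the barrier is counted from the complex of the two partners; each number in a solvent rests on single points at the gas-phase geometries and is set against the gas phase; 0.5 kcal/mol or less counts as about the same. The step through this saddle point has a barrier of 9.6 kcal/mol in the gas phase in the calculation. In the conductor-like model acetonitrile raises the barrier by 0.2 kcal/mol and toluene raises it by 0.1 kcal/mol: both count as about the same as in the gas phase. In SMD acetonitrile lowers the barrier by 0.2 kcal/mol and toluene lowers it by 0.7 kcal/mol: the first counts as about the same as in the gas phase. For toluene SMD leaves the barrier 0.8 kcal/mol below the conductor-like model's, the larger of the two gaps between the models. By charge is meant the IAO charge. The labelled atoms are the azide nitrogens N7, N3 and N6 and the alkene carbons C9 and C5, where N7-C9 and N6-C5 form and N7-N3 and C9-C5 drop to single bonds. Signs aside, the labelled atoms bear 0.19 e less charge at the transition state than at the reactant end of the path. Take 100 steps computed alike whose labelled atoms bear over 0.10 e less charge, signs aside, at the transition state: acetonitrile in the conductor-like model lowers the barrier in 31 of them, leaves it about the same in 37 and raises it in 32; this step is among the 37 with about the same barrier; in SMD acetonitrile leaves this step's barrier about the same.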